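The two reactants are `O[C:6](O)=[O:4]`, a carbon atom bearing two hydroxyl groups and one doubly bonded oxygen, and `C[CH:1]=[CH2:2]`, in which C1 carries a methyl group and C2 is the unsubstituted methylene end. The product `C[CH:1]1[O:4][C:6](O)(O)[CH2:2]1` is a ring of four atoms built from C1, C2, C6 and O4. Reading the drawings side by side, two new bonds are needed. C2-C6 forms between the methylene end and the central carbon of the acid, and C1-O4 forms between the substituted carbon and the oxygen that was doubly bonded. In the same step C1-C2 drops to a single bond, and C6-O4 drops to a single bond as well. The two hydroxyl groups on C6 and the methyl group on C1 are carried through as drawn. At the transition state the reacting atoms form a ring of four atoms.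

Which of the two new bonds has come further at the saddle point, and where on the path does that point lie? To fix the terms, the bond orders are of Wiberg's kind, in the IAO basis, at B3LYP-D3(BJ)/def2-SVP. On that footing, at the transition state, C1-O4 is less advanced than C2-C6, and the saddle point is early.

How high is the climb? As to convention, what follows is electronic energy at ωB97M-V/def2-TZVP on geometries from B3LYP-D3(BJ)/def2-SVP in the gas phase wherever nothing else is named, with each barrier counted from the complex of the two partners. For this reaction the calculation finds a 61.2 kcal/mol barrier in electronic energy above the complex of the two partners at ωB97M-V/def2-TZVP//B3LYP-D3(BJ)/def2-SVP in the gas phase. The product side of the path closes with a reaction energy of 10.3 kcal/mol in electronic energy between the minima at the two ends of the path at ωB97M-V/def2-TZVP//B3LYP-D3(BJ)/def2-SVP in the gas phase.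

What was available for an estimate before this saddle point had been located? The natural reference is a set of related reactions, and its definition comes before its numbers.

What makes these reactions one class: C2-C6 and C1-O4 form, and C1-C2 and C6-O4 change their bond order; two reactant molecules; the RGD1 data set, computed anew at B3LYP-D3(BJ)/def2-SVP. Nothing else is shared by rule. The numbers of the class are counted over 40 of the reactions of this class from the RGD1 data set that we have computed anew, each with a path of our own that joins its two ends.

The anchor taken from that set is a median barrier of the class of 58.0 kcal/mol in electronic energy above the complex of the two partners. Beside it stands a median reaction energy of the class of 8.9 kcal/mol in electronic energy. Applied to the present case, the class card's estimate of 57.3 kcal/mol for the barrier in electronic energy above the complex of the two partners at ωB97M-V/def2-TZVP//B3LYP-D3(BJ)/def2-SVP in the gas phase, made without this reaction, came out 3.9 kcal/mol too low. How reliable is such a figure across the set itself? The count over the set yields a mean absolute error of 12.3 kcal/mol for the card's own estimate of the barrier in electronic energy (the median of the other members), each member left out in turn.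

The geometry can be treated in the same manner. For the carbon-carbon contact the set shows a median C2-C6 length of 1.84 Å at the transition states of the class, bracketed by a 10th-percentile C2-C6 length of 1.68 Å and a 90th-percentile C2-C6 length of 2.07 Å. For the carbon-oxygen contact it shows a median C1-O4 length of 2.13 Å. Turning to this reaction, the class card's estimate of 1.83 Å for C2-C6 at the transition state, made without this reaction, came out 0.11 Å too short. Likewise, the class card's estimate of 2.14 Å for C1-O4 at the transition state, made without this reaction, came out 0.14 Å too long. The optimised saddle point itself has 1.94 Å for C2-C6 and 2.00 Å for C1-O4 at the transition state.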